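Which groups sit on or next to the reacting atoms? The step as drawn is `[F:6][C:7][F:9].CC(C)(c1c(F)c(F)c(F)c(F)c1F)[C:2]#[CH:3]>>CC(C)(c1c(F)c(F)c(F)c(F)c1F)[C:2]1=[CH:3][C@:7]1([F:6])[F:9]`.

As drawn, from left to right, this step is an addition of a singlet carbene to an alkyne (a cyclopropene forms).

What does the carbene bring? The carbene `[F:6][C:7][F:9]` is one carbon, C7, bearing two fluorine atoms, F6 and F9. C7 carries no hydrogen and no carbon substituent.

What does the alkyne bring? The alkyne `[CH:3]#[C:2]C(C)(C)c1c(F)c(F)c(F)c(F)c1F` ends in a triple bond between C2 and C3. C3 is the terminal carbon and bears one hydrogen. C2 bears a quaternary carbon, which holds two methyl groups and a benzene ring. All five remaining positions of that benzene ring carry fluorine. The quaternary carbon stands between C2 and the fluorinated ring, so the nearest carbon of that ring lies two bonds from C2.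

Which bonds must form? C7 has to join both carbons of the alkyne: C7-C3 forms, and C7-C2 forms. Both new bonds start from the one carbene carbon.

What is new in the product? The product `CC(C)([C:2]1=[CH:3][C:7]1([F:6])[F:9])c1c(F)c(F)c(F)c(F)c1F` holds a three-membered ring of C2, C3 and C7, in which C3-C2 is a double bond. C7 now bears the two fluorine atoms and two ring bonds, C3 bears its hydrogen, and C2 bears the quaternary carbon.

The two barriers are taken from the separated molecules; one level serves throughout, B3LYP-D3(BJ)/def2-SVP in the gas phase, for geometries and harmonic frequencies too; in this class two molecules meet at the saddle point.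

A barrier with zero-point energy is the electronic barrier plus the change in the energy that vibrations retain at absolute zero.

For this step the calculation gives 3.1 kcal/mol in electronic energy and 3.7 kcal/mol with zero-point energy: its correction is +0.6 kcal/mol.

Among 94 steps of this class the correction runs from +0.6 kcal/mol to +0.9 kcal/mol in four cases of five, with +0.8 kcal/mol as its median; the step told here lies at the lower end of that range.

The rule to carry over: electronic barrier plus 0.8 kcal/mol gives the barrier with zero-point energy, within 0.2 kcal/mol for at least four in five counted steps.

Tried on this step: 3.1 kcal/mol and 0.8 kcal/mol add up to 3.9 kcal/mol; the calculation gives 3.7 kcal/mol: 0.2 kcal/mol off, inside the margin. This step's electronic barrier is better taken from ωB97M-V/def2-TZVP, which on the same geometries gives 10.2 kcal/mol.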